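`CC(C)[C:8]#[N+:3][O-:9].C[C:4]([N+](=O)[O-])=[CH2:5]`

Five atoms carry every change in this step: C8, N3 and O9 of `CC(C)[C:8]#[N+:3][O-:9]`, and C4 and C5 of `C[C:4]([N+](=O)[O-])=[CH2:5]`. At the saddle point these reacting atoms form a ring of five atoms. What can be read from the drawings alone? C8 bears an isopropyl group and is triply bonded to N3, which has a formal positive charge; O9 has the negative one. C4 bears a methyl group and a nitro group, and C5 is a plain methylene end. Two bonds form: C8-C5 is a new bond and O9-C4 is a new bond. C8-N3 drops to a double bond, and C5-C4 drops to a single bond. The product `CC(C)[C:8]1=[N:3][O:9][C@:4](C)([N+](=O)[O-])[CH2:5]1` is neutral at N3 and O9, and C4 has become a stereocentre with oxygen, nitro, methyl and the ring methylene around it.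

The saddle point and the minima on both sides were optimised at B3LYP-D3(BJ)/def2-SVP in the gas phase. Every other level named below is a single point on those geometries.

What has to be known next? How high is the barrier at the level that found the geometries? What does each further level say of the same structures? How much energy separates the two sides? And by how much, and which way, does each number stand off from the first? A convention must come ahead of any energy: unless something else is named, an energy here is an electronic energy at B3LYP-D3(BJ)/def2-SVP in the gas phase, and a barrier is counted from the separated molecules.

The optimising level yields a barrier of 4.9 kcal/mol in electronic energy above the separated molecules at B3LYP-D3(BJ)/def2-SVP in the gas phase. With the same functional name and another basis set of double-zeta kind, the calculation finds a barrier of 4.1 kcal/mol in electronic energy above the separated molecules at B3LYP-D3(BJ)/6-31G(d)//B3LYP-D3(BJ)/def2-SVP in the gas phase. The triple-zeta single point has a barrier of 8.2 kcal/mol in electronic energy above the separated molecules at B3LYP-D3(BJ)/def2-TZVP//B3LYP-D3(BJ)/def2-SVP in the gas phase. Next in the list comes a barrier of 5.0 kcal/mol in electronic energy above the separated molecules at PBE0-D3(BJ)/def2-SVP//B3LYP-D3(BJ)/def2-SVP in the gas phase. The remaining level returns a barrier of 10.4 kcal/mol in electronic energy above the separated molecules at M06-2X/6-311+G(d,p)//B3LYP-D3(BJ)/def2-SVP in the gas phase.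

What of the two sides of the step? The geometry's own level has a reaction energy in electronic energy between the separate, relaxed molecules of the two sides at B3LYP-D3(BJ)/def2-SVP in the gas phase that comes to -45.5 kcal/mol. The second level in the order has a reaction energy in electronic energy between the separate, relaxed molecules of the two sides at B3LYP-D3(BJ)/6-31G(d)//B3LYP-D3(BJ)/def2-SVP in the gas phase that comes to -48.3 kcal/mol. Then there is a reaction energy in electronic energy between the separate, relaxed molecules of the two sides at B3LYP-D3(BJ)/def2-TZVP//B3LYP-D3(BJ)/def2-SVP in the gas phase that comes to -40.9 kcal/mol. After it stands a reaction energy in electronic energy between the separate, relaxed molecules of the two sides at PBE0-D3(BJ)/def2-SVP//B3LYP-D3(BJ)/def2-SVP in the gas phase that comes to -52.1 kcal/mol. The list closes with a reaction energy in electronic energy between the separate, relaxed molecules of the two sides at M06-2X/6-311+G(d,p)//B3LYP-D3(BJ)/def2-SVP in the gas phase that comes to -51.0 kcal/mol.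

Now the distances from the geometry's own level, in the same order. In electronic energy in the gas phase, the change from B3LYP-D3(BJ)/def2-SVP to B3LYP-D3(BJ)/6-31G(d)//B3LYP-D3(BJ)/def2-SVP moves the barrier, counted from the separated molecules, by 0.9 kcal/mol, which counts as about the same. In electronic energy in the gas phase, the change from B3LYP-D3(BJ)/def2-SVP to B3LYP-D3(BJ)/def2-TZVP//B3LYP-D3(BJ)/def2-SVP raises the barrier, counted from the separated molecules, by 3.2 kcal/mol. In electronic energy in the gas phase, the change from B3LYP-D3(BJ)/def2-SVP to PBE0-D3(BJ)/def2-SVP//B3LYP-D3(BJ)/def2-SVP moves the barrier, counted from the separated molecules, by 0.0 kcal/mol, which counts as about the same. In electronic energy in the gas phase, the change from B3LYP-D3(BJ)/def2-SVP to M06-2X/6-311+G(d,p)//B3LYP-D3(BJ)/def2-SVP raises the barrier, counted from the separated molecules, by 5.4 kcal/mol.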